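The ring of atoms in which the bonds change has four members at the saddle point of the step `C[N:8]([C:2]#N)/[CH:1]=[N:6]/O>>C/[N:8]=[CH:1]/[N:6](O)[C:2]#N`. The steps classed with this one are steps that start from one molecule, taken from a public data set and computed anew; they share one pattern of bonds with it: a carbon-nitrogen bond forms, a carbon-nitrogen bond breaks, a carbon-nitrogen single bond becomes a double bond and a carbon-nitrogen double bond becomes a single bond. In the steps of one class the same bonds change and the same ones share an atom; the members have at most 9 non-hydrogen atoms.

The reactant is an open-chain oxime of seven non-hydrogen atoms. Its oxime carbon, C1, carries one hydrogen and is double-bonded to N6, which carries a hydroxyl group. C1 is also single-bonded to N8, a nitrogen with two further single bonds, one to a methyl group and one to C2. C2 is the carbon of a cyano group, triply bonded to a terminal nitrogen that stands outside the four reacting atoms C1, N6, N8 and C2. Along the chain through C1 and N8, C2 lies three bonds from N6. In the step the new bond N6-C2 forms and N8-C2 breaks. C1-N8 rises to a double bond and N6-C1 drops to a single bond. Reactant and product are isomers. In the product N6 bears three single bonds, to the hydroxyl oxygen, to C1 and to the cyano carbon, while N8 bears the methyl group and C1 alone.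

B3LYP-D3(BJ)/def2-SVP for energies, geometries and harmonic frequencies alike, an ideal gas at 298.15 K and 1 atm; in this class one molecule passes through the saddle point, and barriers count from the minimum at the reactant end of the path. Zero-point energy, thermal enthalpy and entropy all change on the way up; the first two changes, and minus the temperature times the third, make the electronic barrier a free energy of activation. The electronic barrier of this step, 50.0 kcal/mol, becomes 49.2 kcal/mol in free energy: the correction amounts to -0.8 kcal/mol. Counted over 76 of the class's steps, the correction has a median of -1.8 kcal/mol; the middle four fifths reach from -3.2 kcal/mol to -0.7 kcal/mol; the step told here lies inside that range. With 1.8 kcal/mol taken off, the electronic barrier met the barrier in free energy within 1.4 kcal/mol in at least four of five counted steps; the same serves for a further step of the class. 50.0 kcal/mol less 1.8 kcal/mol leaves 48.2 kcal/mol; computed: 49.2 kcal/mol; the gap, 1.0 kcal/mol, lies inside the margin.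

How often such an estimate holds was counted on some computed cases of the class; for further cases it may hold less often.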